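Let us look at what sits around the reacting atoms in `CC(=O)O[C@H]1C(C)(C)[C@@H:9]2[CH:4]=[CH:1][C@H:2]1[C:5](=O)[O:6]2>>O=[C:5]=[O:6].CC(=O)O[C@H]1C(C)(C)[CH:9]=[CH:4][CH:1]=[CH:2]1`. The ring carbon next to C2 bears the acetoxy group, and the ring carbon next to C9 bears two methyl groups. C2 holds the carbonyl carbon C5, C9 holds the oxygen O6, and C5 and O6 are bonded to each other, so a bridge ties C2 to C9. Between C2 and C9 on the other side runs the double bond C1-C4.

The step drawn here, read from left to right, is a retro-Diels-Alder loss of carbon dioxide from the bicyclic adduct of a 2-pyrone and an alkene.

We read the changes from the drawing. C2-C5 and C9-O6 break. C1-C4 drops to a single bond, while C2-C1, C4-C9 and C5-O6 each rise to a double bond. What leaves is `O=C=O`, and what stays is the diene `CC(=O)O[C@@H]1C=CC=CC1(C)C`.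

How hard should this be? The forecaster reasoned that two sigma bonds must stretch in the same transition state within a rigid bicyclic frame. It pictured fragments only partly bonded at that point. It also judged that carbon dioxide would be a poor partner for the reverse reaction. For the overall energy, the forecaster argued that two sigma bonds would be traded for a carbon-oxygen pi bond and a carbon-carbon pi bond in a conjugated diene. It expected that trade to run downhill.

Now we fix our convention: the level is ωB97M-V/def2-TZVP//B3LYP-D3(BJ)/def2-SVP in the gas phase and the energies are given in electronic energy, unless something else is named; a barrier is counted from the reactant at its lowest located minimum. For this saddle point the calculation gives a barrier of 38.7 kcal/mol in electronic energy above the reactant at its lowest located minimum at ωB97M-V/def2-TZVP//B3LYP-D3(BJ)/def2-SVP in the gas phase. The blind forecast of 34.0 kcal/mol for the barrier in electronic energy above the reactant at its lowest located minimum at ωB97M-V/def2-TZVP//B3LYP-D3(BJ)/def2-SVP in the gas phase lies 4.7 kcal/mol under the calculated value.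

We keep the same saddle point and work through the kinds of energy. Our next entry is a barrier of 36.2 kcal/mol in electronic energy with zero-point energy above the reactant at its lowest located minimum at ωB97M-V/def2-TZVP//B3LYP-D3(BJ)/def2-SVP in the gas phase. Then comes a barrier of 36.5 kcal/mol in enthalpy above the reactant at its lowest located minimum at ωB97M-V/def2-TZVP//B3LYP-D3(BJ)/def2-SVP in the gas phase. After that we write a barrier of 36.0 kcal/mol in free energy (harmonic, 1 atm) above the reactant at its lowest located minimum at ωB97M-V/def2-TZVP//B3LYP-D3(BJ)/def2-SVP in the gas phase. The entry beside it is a barrier of 35.9 kcal/mol in free energy (low modes after Grimme, 1 atm) above the reactant at its lowest located minimum at ωB97M-V/def2-TZVP//B3LYP-D3(BJ)/def2-SVP in the gas phase.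

The standard state fixes the concentration at which each dissolved species is taken to stand when its free energy is quoted. On that footing we write a barrier of 36.0 kcal/mol in free energy (harmonic, 1 M) above the reactant at its lowest located minimum at ωB97M-V/def2-TZVP//B3LYP-D3(BJ)/def2-SVP in the gas phase. We close this column with a barrier of 35.9 kcal/mol in free energy (low modes after Grimme, 1 M) above the reactant at its lowest located minimum at ωB97M-V/def2-TZVP//B3LYP-D3(BJ)/def2-SVP in the gas phase.

Now we keep the structures and change the method. With the saddle point and the minima on both sides kept as optimised at B3LYP-D3(BJ)/def2-SVP, the barrier in electronic energy above the reactant at its lowest located minimum in the gas phase comes to 31.7 kcal/mol at B3LYP-D3(BJ)/def2-SVP, 29.3 kcal/mol at B3LYP-D3(BJ)/def2-TZVP, 39.1 kcal/mol at M06-2X/def2-TZVP, 37.1 kcal/mol at PBE0-D3(BJ)/def2-SVP and 38.7 kcal/mol at ωB97M-V/def2-TZVP. Taken one at a time, in electronic energy in the gas phase, the change from B3LYP-D3(BJ)/def2-SVP to B3LYP-D3(BJ)/def2-TZVP//B3LYP-D3(BJ)/def2-SVP lowers the barrier, counted from the reactant at its lowest located minimum, by 2.4 kcal/mol. Next, in electronic energy in the gas phase, the change from B3LYP-D3(BJ)/def2-SVP to PBE0-D3(BJ)/def2-SVP//B3LYP-D3(BJ)/def2-SVP raises the barrier, counted from the reactant at its lowest located minimum, by 5.4 kcal/mol. Then, in electronic energy in the gas phase, the change from B3LYP-D3(BJ)/def2-SVP to M06-2X/def2-TZVP//B3LYP-D3(BJ)/def2-SVP raises the barrier, counted from the reactant at its lowest located minimum, by 7.4 kcal/mol.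

Last on this side of the board come the continuum media. Going from the gas phase to a conductor-like polarizable continuum model of acetonitrile at B3LYP-D3(BJ)/def2-SVP, in electronic energy, lowers the barrier, counted from the reactant at its lowest located minimum, by 1.8 kcal/mol. With the other model of that medium, going from the gas phase to the SMD (solvation model based on density) continuum model of acetonitrile at B3LYP-D3(BJ)/def2-SVP, in electronic energy, lowers the barrier, counted from the reactant at its lowest located minimum, by 1.4 kcal/mol. Going from the gas phase to a conductor-like polarizable continuum model of toluene at B3LYP-D3(BJ)/def2-SVP, in electronic energy, moves the barrier, counted from the reactant at its lowest located minimum, by 0.9 kcal/mol, which counts as about the same. For the second model of toluene, going from the gas phase to the SMD (solvation model based on density) continuum model of toluene at B3LYP-D3(BJ)/def2-SVP, in electronic energy, moves the barrier, counted from the reactant at its lowest located minimum, by 0.6 kcal/mol, which counts as about the same.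

Where does the step lead? The path ends with a reaction energy in electronic energy between the minima at the two ends of the path at ωB97M-V/def2-TZVP//B3LYP-D3(BJ)/def2-SVP in the gas phase that comes to -6.3 kcal/mol. Our companion entry is a reaction energy in electronic energy between the minima at the two ends of the path at B3LYP-D3(BJ)/def2-SVP in the gas phase that comes to -10.5 kcal/mol. The last entry is a reaction energy in electronic energy between the separate, relaxed molecules of the two sides at ωB97M-V/def2-TZVP//B3LYP-D3(BJ)/def2-SVP in the gas phase that comes to -1.0 kcal/mol. The blind forecast of -8.0 kcal/mol for the reaction energy in electronic energy between the separate, relaxed molecules of the two sides at ωB97M-V/def2-TZVP//B3LYP-D3(BJ)/def2-SVP in the gas phase lies 7.0 kcal/mol under the calculated value.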